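Trust nothing that cannot be read off the atoms. Begin at the reactant end of the path, with every bond as drawn in the reaction `c1ccc([C:7]#[N+:9][S-:8])cc1.c1cc([CH:3]=[CH2:2])co1>>c1ccc([C:7]2=[N:9][S:8][CH2:2][C@@H:3]2c2ccoc2)cc1`.

The step drawn here, read from left to right, is a 1,3-dipolar cycloaddition of a nitrile sulfide to an alkene.

Check the drawing atom by atom. In `[S-:8][N+:9]#[C:7]c1ccccc1` a phenyl ring stands on C7, and a chain runs from C7 through N9 to S8. A triple bond is drawn between C7 and N9, with a positive charge on N9 and a negative charge on S8. S8 has N9 as its one neighbour. In `[CH2:2]=[CH:3]c1ccoc1` a furan ring stands on C3, and C3 carries a double bond to C2, the terminal methylene carbon.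

The product `c1ccc([C:7]2=[N:9][S:8][CH2:2][C@@H:3]2c2ccoc2)cc1` holds a five-membered ring. Walking round it, one meets C7, N9, S8, C2 and C3. The phenyl ring has stayed on C7 and the furan ring on C3. Two bonds form: C7-C3 and S8-C2. C3-C2 drops to a single bond. C7-N9 is drawn triple on the left and double on the right.

So much for connectivity. Distances and energies have to come from the calculation.

The setting, unless another is named: electronic energy, B3LYP-D3(BJ)/def2-SVP, the gas phase, with a barrier measured from the complex of the two partners. By bond order is meant the Wiberg bond order in the IAO basis, by charge the IAO charge.

Look at the two pairs of atoms that must meet, C7 with C3 and S8 with C2. What separates them at a point on the climb? 25% of the way along the stretch of the path in which the bonds change, the electronic energy at B3LYP-D3(BJ)/def2-SVP in the gas phase lies 12.2 kcal/mol above the complex of the two partners; C7-C3 measures 2.50 Å (bond order 0.11), S8-C2 measures 2.70 Å (0.17).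

Where does the transition state lie? The transition state is reached at 44% of the stretch of the path in which the bonds change.

And how high is it? The calculation gives a 15.2 kcal/mol barrier above the complex of the two partners, in electronic energy at B3LYP-D3(BJ)/def2-SVP in the gas phase. As a check on that figure, the same saddle point carries a 16.7 kcal/mol barrier above the complex of the two partners, in electronic energy at ωB97M-V/def2-TZVP//B3LYP-D3(BJ)/def2-SVP in the gas phase. The path runs in one stage.

How far have the two forming bonds come at the transition state, judged by bond order? The two forming bonds have made 33% of their change in bond order at the transition state, on average: by that measure (under 40% early, over 60% late) it is early; where it lies on the way, in per cent of the stretch, is another measure.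

A sceptic asks to see the same atoms once more, beyond the saddle point. What do C7-C3 and S8-C2 measure there? 50% of the way along the stretch of the path in which the bonds change, the electronic energy at B3LYP-D3(BJ)/def2-SVP in the gas phase lies 14.8 kcal/mol above the complex of the two partners; C7-C3 measures 2.17 Å (bond order 0.37), S8-C2 measures 2.49 Å (0.44).

From the point at 50% of that stretch the energy has 45.2 kcal/mol yet to fall to the minimum at the product end of the path. The calculation finds a reaction energy that comes to -30.4 kcal/mol between the minima at the two ends of the path, in electronic energy at B3LYP-D3(BJ)/def2-SVP in the gas phase. With the geometries unchanged, a better level, ωB97M-V/def2-TZVP, gives this step a reaction energy of -40.6 kcal/mol.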